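`C[c:4]1[n:11][n:2][cH:1][n:3][n:6]1.C/[CH:10]=[CH:7]/C>>C[C@@:4]12[N:11]=[N:2][C@@H:1]([N:3]=[N:6]1)[C@@H:7](C)[C@@H:10]2C`

`C[c:4]1[n:11][n:2][cH:1][n:3][n:6]1.CS(=O)(=O)/[CH:7]=[CH:10]/C>>CS(=O)(=O)[C@H:7]1[C@H:1]2[N:2]=[N:11][C@:4](C)([N:6]=[N:3]2)[C@@H:10]1C`

As drawn, from left to right, either reaction is a Diels-Alder reaction of an azine with an alkene or allene.

The single change between the two structures is the group on C7: a methyl group in the methyl member, a methylsulfonyl group in the methylsulfonyl member. C7 is one end of the alkene double bond C10-C7, and it is a reacting atom: the changed group sits directly on an atom that takes up a new bond. C10, the other end, carries a methyl group in both members. The azine is the same in both reactions: a tetrazine, a six-membered ring of four nitrogen atoms and two carbon atoms. Its carbon C4 bears a methyl group and its carbon C1 a hydrogen; N11 and N2 link C4 to C1 by one path, N6 and N3 by the other. Two bonds form in each reaction, C4-C10 and C1-C7, and as drawn no bond breaks. C10-C7 drops to a single bond, as do C4-N6, C4-N11, N3-C1 and N2-C1, while N6-N3 and N11-N2 rise to double bonds. Each product is a bicyclic adduct in which three bridges of two atoms each join C4 and C1: N11 with N2, N6 with N3, and C10 with C7.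

One set of geometries, from B3LYP-D3(BJ)/def2-SVP, serves both levels; gaps of 1.0 kcal/mol or less are left uncalled; electronic energy and the gas phase apply to every barrier here; the zero of both barriers is the separated molecules.

The methyl member comes to a barrier of 13.9 kcal/mol at M06-2X/def2-TZVP, the methylsulfonyl member to one of 17.6 kcal/mol: the two lie 3.7 kcal/mol apart, and the methyl member has the lower barrier.

At ωB97M-V/def2-TZVP the barrier is 14.5 kcal/mol for the methyl member and 17.8 kcal/mol for the methylsulfonyl member: the two lie 3.3 kcal/mol apart, and the methyl member has the lower barrier.

From M06-2X/def2-TZVP to ωB97M-V/def2-TZVP the methyl member's barrier moves by +0.6 kcal/mol and the methylsulfonyl member's by +0.2 kcal/mol; with its sign, as the methylsulfonyl member's barrier less the methyl member's, the gap reads +3.7 kcal/mol and then +3.3 kcal/mol: a move of 0.4 kcal/mol.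

Over 319 counted pairs, made of 277 reactions of this class, the median size of a barrier's move is 0.4 kcal/mol, that of a gap's move 0.2 kcal/mol; 0.5 kcal/mol or less is the move of eight gaps in ten; of the 208 pairs with a called gap at M06-2X/def2-TZVP the order is the same at ωB97M-V/def2-TZVP for 192, the other way round for none and too close to call for 16; the class's count takes in this pair too.

Turning to a further pair of the class, the gap at M06-2X/def2-TZVP stands for the gap at ωB97M-V/def2-TZVP, give or take 0.5 kcal/mol in eight cases of ten; the barriers themselves move at least twice as far: 0.4 kcal/mol in the median against 0.2 kcal/mol; how true either level is lies outside these numbers.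

For this pair the gap's move is 0.4 kcal/mol: within the 0.5 kcal/mol that covers eight cases of ten; the methyl member has the lower barrier at M06-2X/def2-TZVP and at ωB97M-V/def2-TZVP alike: the order holds.

How often such an estimate holds was counted on some computed cases of the class; for further cases it may hold less often.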